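Question: which bonds change in this step, and what correction and what margin belong to its barrier? As drawn in `N[C:2](N/[C:8](O)=[CH:9]/O)=[O:5]>>N[C:2]12N[C:8]1(O)[CH:9](O)[O:5]2`, C2 is a carbonyl carbon, double-bonded to O5, and it carries an amino group and the nitrogen that links it to C8, while C8 and C9 are the two ends of a carbon-carbon double bond, with C8 carrying a hydroxyl group beside that linking nitrogen and C9 carrying a hydroxyl group and one hydrogen. This step is classed by the bonds that change in it: a carbon-carbon bond forms, a carbon-oxygen bond forms, a carbon-carbon double bond becomes a single bond and a carbon-oxygen double bond becomes a single bond; the other members are steps that start from one molecule, taken from a public data set and computed anew, that share this pattern. For the class it counts which bonds change and which of them share an atom, nothing else in the molecule; no member has more than 9 non-hydrogen atoms. The reactant is a urea with an enediol on one of its nitrogens, and the hydroxyl group on C9 is drawn trans to the linking nitrogen. Two bonds form: C2-C8 joins the carbonyl carbon to the enediol carbon that bears nitrogen, and C9-O5 joins the other enediol carbon to the carbonyl oxygen. C8-C9 drops to a single bond, and C2-O5 drops to a single bond. The product `N[C:2]12N[C:8]1(O)[CH:9](O)[O:5]2` has two new rings that share the C2-C8 bond: a three-membered ring of C2, C8 and the linking nitrogen, and a four-membered ring of C2, C8, C9 and O5. C2 now bears four single bonds, and O5 is an ether oxygen between C2 and C9. B3LYP-D3(BJ)/def2-SVP, gas phase, for energies, geometries and harmonic frequencies alike; in this class one molecule passes through the saddle point, and both barriers count from the minimum at the reactant end of the path. A barrier with zero-point energy is the electronic barrier plus the change in the energy that vibrations retain at absolute zero. The electronic barrier of this step, 82.7 kcal/mol, becomes 81.5 kcal/mol with zero-point energy: the correction amounts to -1.2 kcal/mol. 107 steps counted for the class: a median correction of -1.6 kcal/mol, four in five between -2.5 kcal/mol and -1.0 kcal/mol; this step's correction lies inside that range. The rule to carry over: electronic barrier less 1.6 kcal/mol gives the barrier with zero-point energy, within 0.9 kcal/mol for at least four in five counted steps. The rule's answer for this step is 81.1 kcal/mol, the calculated barrier 81.5 kcal/mol; they part by 0.4 kcal/mol: inside the margin.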